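Question: for the ring closure `CC(C)(C)[C:8]#[N+:6][N-:3]C.Cl[C:5]#[CH:7]>>CC(C)(C)[c:8]1[n:6][n:3](C)[c:5](Cl)[cH:7]1`, how high is the barrier, and by how much does that number differ among the levels applied to the same set of optimised structures?

Start with the drawn structures. In `CC(C)(C)[C:8]#[N+:6][N-:3]C` three reacting atoms stand in a row. C8 carries the tert-butyl group and is drawn with a triple bond to N6. N6 bears the formal positive charge. N3 bears the formal negative charge and a methyl group. In `Cl[C:5]#[CH:7]` the triple bond joins C5, which carries the chlorine atom, to C7, which carries a hydrogen atom. The product `CC(C)(C)[c:8]1[n:6][n:3](C)[c:5](Cl)[cH:7]1` is a ring of five atoms as drawn, with the chlorine-bearing carbon next to the methylated nitrogen and the ring carbon that bears hydrogen next to the carbon that bears the tert-butyl group. Reading the two sides against each other, C8-C7 forms and N3-C5 forms. These are the two new bonds. No bond of either molecule is broken outright. At the saddle point the reacting atoms form a ring of five atoms.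

What does it cost to bring the two molecules to that saddle point? What does the closure give back? A convention is needed for the energies: barriers are counted from the separated molecules; unless something else is named they are given in electronic energy, in the gas phase, at B3LYP-D3(BJ)/def2-SVP. For the climb at the level of the geometries, the calculation finds a barrier of 3.1 kcal/mol in electronic energy above the separated molecules at B3LYP-D3(BJ)/def2-SVP in the gas phase. Across the whole step it gives a reaction energy of -117.3 kcal/mol in electronic energy between the separate, relaxed molecules of the two sides at B3LYP-D3(BJ)/def2-SVP in the gas phase.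

Every other level is a single point on those optimised structures, those of the saddle point and of the minima alike. How does the barrier come out with a different basis set? The result is a barrier of 2.2 kcal/mol in electronic energy above the separated molecules at B3LYP-D3(BJ)/6-31G(d)//B3LYP-D3(BJ)/def2-SVP in the gas phase; in electronic energy in the gas phase, the change from B3LYP-D3(BJ)/def2-SVP to B3LYP-D3(BJ)/6-31G(d)//B3LYP-D3(BJ)/def2-SVP moves the barrier, counted from the separated molecules, by 0.9 kcal/mol, which counts as about the same. Next in line by name is the level that yields a barrier of 8.5 kcal/mol in electronic energy above the separated molecules at B3LYP/6-31G(d)//B3LYP-D3(BJ)/def2-SVP in the gas phase. Against the starting level, in electronic energy in the gas phase, the change from B3LYP-D3(BJ)/def2-SVP to B3LYP/6-31G(d)//B3LYP-D3(BJ)/def2-SVP raises the barrier, counted from the separated molecules, by 5.4 kcal/mol.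

Now the remaining names in turn. One of them shares the basis set of the geometries, and there the computed value is a barrier of 2.8 kcal/mol in electronic energy above the separated molecules at PBE0-D3(BJ)/def2-SVP//B3LYP-D3(BJ)/def2-SVP in the gas phase; in electronic energy in the gas phase, the change from B3LYP-D3(BJ)/def2-SVP to PBE0-D3(BJ)/def2-SVP//B3LYP-D3(BJ)/def2-SVP moves the barrier, counted from the separated molecules, by 0.3 kcal/mol, which counts as about the same. Then comes a barrier of 5.9 kcal/mol in electronic energy above the separated molecules at M06-2X/6-311+G(d,p)//B3LYP-D3(BJ)/def2-SVP in the gas phase, and in electronic energy in the gas phase, the change from B3LYP-D3(BJ)/def2-SVP to M06-2X/6-311+G(d,p)//B3LYP-D3(BJ)/def2-SVP raises the barrier, counted from the separated molecules, by 2.8 kcal/mol. The final entry of the series is a barrier of 8.4 kcal/mol in electronic energy above the separated molecules at ωB97X-D/def2-TZVP//B3LYP-D3(BJ)/def2-SVP in the gas phase. For this one, in electronic energy in the gas phase, the change from B3LYP-D3(BJ)/def2-SVP to ωB97X-D/def2-TZVP//B3LYP-D3(BJ)/def2-SVP raises the barrier, counted from the separated molecules, by 5.3 kcal/mol.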